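`C/[N+:6]([O-:8])=[CH:1]/c1cccc(Cl)c1.FC(F)[C:7]#[CH:2]`

How far does the barrier of this step differ from one level of theory to another?

Let us begin with the ring of atoms in which the bonds change: at the saddle point the reacting atoms C1, N6, O8, C2 and C7 form a ring of five, in the step `C/[N+:6]([O-:8])=[CH:1]/c1cccc(Cl)c1.FC(F)[C:7]#[CH:2]>>C[N:6]1[O:8][CH:2]=[C:7](C(F)F)[C@@H:1]1c1cccc(Cl)c1`. The step drawn here, read from left to right, is a 1,3-dipolar cycloaddition of a nitrone to an alkyne.

Read the two sides slowly. On the left, N6 carries a methyl group, a positive formal charge and O8, which bears the negative charge, and N6 is double-bonded to C1. C1 holds the chlorophenyl ring. In the second molecule, C7 and C2 share a triple bond, and C7 holds the difluoromethyl group. On the right, two bonds have formed, C1-C7 and O8-C2. C1-N6 drops to a single bond, and C7-C2 stands as a double bond.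

The saddle point and the minima on both sides were optimised at B3LYP-D3(BJ)/def2-SVP, and every other level here is a single point on those geometries. That leaves two plain questions. What does going from the geometry's own level to each of the others do to the barrier? And what barrier stands at each level?

What follows is electronic energy at B3LYP-D3(BJ)/def2-SVP in the gas phase, with each barrier counted from the separated molecules, wherever nothing else is named.

Take the levels one name at a time, and within a name one basis set at a time. Set against B3LYP-D3(BJ)/def2-SVP, B3LYP/6-31G(d)//B3LYP-D3(BJ)/def2-SVP raises the barrier, counted from the separated molecules, by 8.1 kcal/mol; both barriers are in electronic energy in the gas phase. Keeping that name and changing the basis set, set against B3LYP-D3(BJ)/def2-SVP, B3LYP/def2-SVP//B3LYP-D3(BJ)/def2-SVP raises the barrier, counted from the separated molecules, by 8.8 kcal/mol; both barriers are in electronic energy in the gas phase. The next name appears with one basis set: set against B3LYP-D3(BJ)/def2-SVP, M06-2X/6-311+G(d,p)//B3LYP-D3(BJ)/def2-SVP raises the barrier, counted from the separated molecules, by 3.7 kcal/mol; both barriers are in electronic energy in the gas phase. The last name appears with two basis sets, and here is the one shared with the geometry's level: set against B3LYP-D3(BJ)/def2-SVP, ωB97X-D/def2-SVP//B3LYP-D3(BJ)/def2-SVP raises the barrier, counted from the separated molecules, by 2.1 kcal/mol; both barriers are in electronic energy in the gas phase. Its partner comes next: set against B3LYP-D3(BJ)/def2-SVP, ωB97X-D/def2-TZVP//B3LYP-D3(BJ)/def2-SVP raises the barrier, counted from the separated molecules, by 7.6 kcal/mol; both barriers are in electronic energy in the gas phase.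

Now for the barriers themselves, in the same order. The barrier in electronic energy above the separated molecules in the gas phase, always with the saddle point and the minima on both sides as optimised at B3LYP-D3(BJ)/def2-SVP, comes to 5.7 kcal/mol at B3LYP-D3(BJ)/def2-SVP, 13.8 kcal/mol at B3LYP/6-31G(d), 14.5 kcal/mol at B3LYP/def2-SVP, 9.4 kcal/mol at M06-2X/6-311+G(d,p), 7.8 kcal/mol at ωB97X-D/def2-SVP and 13.3 kcal/mol at ωB97X-D/def2-TZVP.

The whole step, from the two starting molecules to the product, has an energy of its own at each level, so we can ask what that energy is. For the geometry's own level the calculation gives a reaction energy that comes to -51.3 kcal/mol in electronic energy between the separate, relaxed molecules of the two sides at B3LYP-D3(BJ)/def2-SVP in the gas phase. Next stand a reaction energy that comes to -44.9 kcal/mol in electronic energy between the separate, relaxed molecules of the two sides at B3LYP/6-31G(d)//B3LYP-D3(BJ)/def2-SVP in the gas phase and a reaction energy that comes to -43.8 kcal/mol in electronic energy between the separate, relaxed molecules of the two sides at B3LYP/def2-SVP//B3LYP-D3(BJ)/def2-SVP in the gas phase. Then comes a reaction energy that comes to -51.4 kcal/mol in electronic energy between the separate, relaxed molecules of the two sides at M06-2X/6-311+G(d,p)//B3LYP-D3(BJ)/def2-SVP in the gas phase. The last pair consists of a reaction energy that comes to -57.9 kcal/mol in electronic energy between the separate, relaxed molecules of the two sides at ωB97X-D/def2-SVP//B3LYP-D3(BJ)/def2-SVP in the gas phase and a reaction energy that comes to -50.1 kcal/mol in electronic energy between the separate, relaxed molecules of the two sides at ωB97X-D/def2-TZVP//B3LYP-D3(BJ)/def2-SVP in the gas phase.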